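I start with the ring of atoms in which the bonds change. I write the step out: `Cl[C:8]1=[CH:6]C[CH:2]=[CH:3]1.FC(F)C[CH:1]=[O:7]>>FC(F)C[C@H:1]1[C@@H:2]2C[C@@H:6]([C:8](Cl)=[CH:3]2)[O:7]1`. At the saddle point six reacting atoms form that ring: C1, C2, C3, C8, C6 and O7, in that sequence around it.

The step drawn here, read from left to right, is a hetero-Diels-Alder reaction of a diene with a heterodienophile.

Now I read the partners. In the diene `Cl[C:8]1=[CH:6]C[CH:2]=[CH:3]1`, C6 and C2 are the two ends, C8 carries the chlorine, and a methylene carbon links C2 and C6. In `[O:7]=[CH:1]CC(F)F`, C1 and O7 are the aldehyde carbon and its oxygen. Two bonds form: C2-C1 and C6-O7. C3-C8 rises to a double bond. C2-C3 drops to a single bond. C8-C6 drops to a single bond. C1-O7 drops to a single bond. The transition state is endo.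

I take the saddle point and the minima on both sides as optimised at B3LYP-D3(BJ)/def2-SVP. M06-2X/6-31G(d) and ωB97X-D/def2-TZVP are single points on those geometries. What does going to each of these two levels do to the barrier? In which direction, and by how much?

One convention now: energies are given in electronic energy at B3LYP-D3(BJ)/def2-SVP in the gas phase and a barrier is counted from the separated molecules, unless something else is named.

I start with M06-2X/6-31G(d). From B3LYP-D3(BJ)/def2-SVP to M06-2X/6-31G(d)//B3LYP-D3(BJ)/def2-SVP the barrier, counted from the separated molecules, moves by 0.9 kcal/mol: the two values count as about the same; both barriers are in electronic energy in the gas phase. Then I take ωB97X-D/def2-TZVP. From B3LYP-D3(BJ)/def2-SVP to ωB97X-D/def2-TZVP//B3LYP-D3(BJ)/def2-SVP the barrier, counted from the separated molecules, rises by 5.6 kcal/mol; both barriers are in electronic energy in the gas phase.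

Now the barriers themselves, in the same sequence of levels. One set of structures, the saddle point and the minima on both sides as optimised at B3LYP-D3(BJ)/def2-SVP, gives a barrier in electronic energy above the separated molecules in the gas phase of 16.2 kcal/mol at B3LYP-D3(BJ)/def2-SVP, 17.1 kcal/mol at M06-2X/6-31G(d) and 21.8 kcal/mol at ωB97X-D/def2-TZVP.

Now the two sides of the step. How does the product stand against the separate reactants at each level? The calculation finds a -12.6 kcal/mol reaction energy at B3LYP-D3(BJ)/def2-SVP in the gas phase, in electronic energy, between the separate, relaxed molecules of the two sides. Next comes a -19.1 kcal/mol reaction energy at M06-2X/6-31G(d)//B3LYP-D3(BJ)/def2-SVP in the gas phase, in electronic energy, between the separate, relaxed molecules of the two sides. Last stands a -11.7 kcal/mol reaction energy at ωB97X-D/def2-TZVP//B3LYP-D3(BJ)/def2-SVP in the gas phase, in electronic energy, between the separate, relaxed molecules of the two sides.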